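Student: Which bonds change in this step, `[CH:4]([CH2:9][O:3]/[C:8](=[CH:7]\CC)c1c(C)c2c(O)cc(-c3ccccc3)cc2o1)=[CH2:2]>>c1ccc(cc1)-c1cc(O)c2c(C)c([C:8]([C@@H:7](CC)[CH2:2][CH:4]=[CH2:9])=[O:3])oc2c1`, and what does it cost in energy?

Tutor: Take the drawn changes one at a time: C2-C7 has to form and C9-O3 has to break. In kind, the step is the Claisen rearrangement of an allyl enol ether. Now read the atoms of the reactant in a line: C7 is doubly bonded to C8, C8 singly to O3, O3 singly to C9, C9 singly to C4, and C4 doubly to C2. The two outer atoms of that line, C7 and C2, are the atoms of the new bond. Set the two sides next to each other. C8-C7 falls to a single bond and O3-C8 becomes double. C4-C9 becomes a double bond and C2-C4 becomes a single bond.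

Which groups stand on these atoms? C7 carries an ethyl group and one hydrogen. C8 carries a benzofuran ring, which bears a methyl, a hydroxyl and a phenyl group. C2, C4 and C9 make up the allyl group, and C2 is its bare methylene terminus.

What does the transition state look like, with all these bonds involved? The bond to oxygen shows C9-O3 of length 1.44 Å at the start of the path and a C9-O3 distance of 1.87 Å in the transition structure. The new bond shows C2-C7 measuring 2.23 Å at the transition state and a C2-C7 distance of 1.55 Å at the path's product end.

GFN2-xTB gave the Wiberg bond orders. Which bond orders does the saddle point carry? The two bonds just measured show a bond order of 0.32 for C2-C7 at the saddle point and a bond order of 0.48 for C9-O3. The allyl group shows a bond order of 1.35 for C4-C9 and a bond order of 1.55 for C2-C4. The remaining pair shows a bond order of 1.42 for C8-C7 and a bond order of 1.32 for O3-C8.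

How high is this step, then? For that question, barriers count from the minimum on the reactant side, in gas-phase electronic energy, except where stated. The origin of the structures and energies is the neural network potential OrbMol v2. The reactant faces a 25.2 kcal/mol barrier. And for the product, with its new carbonyl group, the computation returns a -22.8 kcal/mol reaction energy between the minima at either end. The path was traced from a single initial conformer. The potential mimics ωB97M-V in def2-TZVPD. A fit to DFT on related steps lowered the energy of the saddle point by three tenths of a kcal/mol.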